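`Br[C:2]([CH:6]=[CH2:9])=[CH2:1].Fc1cc(F)cc([CH:4]=[O:8])c1`

Which groups sit on the reacting atoms? Bromine sits on C2, which carries the methylene end C1 and is joined to C6. C6 bears the second methylene end, C9. In the other partner, C4 is the aldehyde carbon; it carries a difluorophenyl ring and is double-bonded to O8. The reaction as drawn is `Br[C:2]([CH:6]=[CH2:9])=[CH2:1].Fc1cc(F)cc([CH:4]=[O:8])c1>>Fc1cc(F)cc([C@H:4]2[CH2:1][C:2](Br)=[CH:6][CH2:9][O:8]2)c1`. C1-C4 and C9-O8 are the new bonds, and they close a ring of six atoms. C2-C6 rises to a double bond, while C1-C2, C6-C9 and C4-O8 each drop to a single bond.

The step drawn here, read from left to right, is a hetero-Diels-Alder reaction of a diene with a heterodienophile.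

How hard should this union be? The forecaster reasoned that a carbonyl would be a poorer dienophile than an alkene. It thought that the diene would gain little from the bromine on C2. The forecaster expected the difluorophenyl ring to lower the carbonyl's pi-star orbital and help the orbital match a bit. It also expected the conjugation of that ring to stabilize the aldehyde a little. The forecaster reasoned from these points for a gas-phase step with no Lewis acid.

What should the whole step release? The forecaster expected three pi bonds to be traded for two sigma bonds and a new carbon-carbon double bond. It expected a release of energy smaller than in all-carbon cases. It reasoned that the strong carbonyl pi bond and the conjugation of the ring with the carbonyl would be lost.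

How high is the climb? The level is ωB97M-V/def2-TZVP//B3LYP-D3(BJ)/def2-SVP in the gas phase, the energies are given in electronic energy and a barrier is counted from the separated molecules, unless something else is named. The path computed for this step runs through the exo saddle point, though the endo one is lower in energy. The calculation finds a barrier of 24.9 kcal/mol at ωB97M-V/def2-TZVP//B3LYP-D3(BJ)/def2-SVP in the gas phase, in electronic energy, above the separated molecules. The blind forecast of 27.0 kcal/mol for the barrier in electronic energy above the separated molecules at ωB97M-V/def2-TZVP//B3LYP-D3(BJ)/def2-SVP in the gas phase proved 2.1 kcal/mol too high.

From where is the climb counted? The two partners can also begin from the complex that they form. For this start the calculation has a barrier of 28.5 kcal/mol at ωB97M-V/def2-TZVP//B3LYP-D3(BJ)/def2-SVP in the gas phase, in electronic energy, above the complex of the two partners. The distance between the two zeros can also be stated at the level of the geometry. Counted from the complex of the two partners the barrier in electronic energy at B3LYP-D3(BJ)/def2-SVP in the gas phase is 5.4 kcal/mol higher than counted from the separated molecules. One caution: in a basis of this size each partner borrows the other's basis functions once the two are close, which lowers the complex and the transition state by a few kcal/mol against the separated molecules (basis-set superposition).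

What do other levels make of the same structures? On the geometries optimised at B3LYP-D3(BJ)/def2-SVP, the saddle point's and those of the minima on both sides, the barrier in electronic energy above the separated molecules in the gas phase comes to 19.7 kcal/mol at B3LYP-D3(BJ)/def2-SVP, 22.9 kcal/mol at B3LYP-D3(BJ)/def2-TZVP, 24.7 kcal/mol at M06-2X/def2-TZVP, 23.1 kcal/mol at ωB97X-D/def2-SVP and 24.9 kcal/mol at ωB97M-V/def2-TZVP. Each change can also be stated as a shift. Within one functional, in electronic energy in the gas phase, the change from B3LYP-D3(BJ)/def2-SVP to B3LYP-D3(BJ)/def2-TZVP//B3LYP-D3(BJ)/def2-SVP raises the barrier, counted from the separated molecules, by 3.2 kcal/mol. Keeping the basis, in electronic energy in the gas phase, the change from B3LYP-D3(BJ)/def2-SVP to ωB97X-D/def2-SVP//B3LYP-D3(BJ)/def2-SVP raises the barrier, counted from the separated molecules, by 3.4 kcal/mol. With both changed, in electronic energy in the gas phase, the change from B3LYP-D3(BJ)/def2-SVP to M06-2X/def2-TZVP//B3LYP-D3(BJ)/def2-SVP raises the barrier, counted from the separated molecules, by 5.0 kcal/mol.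

The medium comes next. At B3LYP-D3(BJ)/def2-SVP, in electronic energy, the SMD (solvation model based on density) continuum model of acetonitrile in place of the gas phase moves the barrier, counted from the separated molecules, by 0.3 kcal/mol: the two values count as about the same. Next, at B3LYP-D3(BJ)/def2-SVP, in electronic energy, a conductor-like polarizable continuum model of toluene in place of the gas phase moves the barrier, counted from the separated molecules, by 0.5 kcal/mol: the two values count as about the same. Finally, at B3LYP-D3(BJ)/def2-SVP, in electronic energy, the SMD (solvation model based on density) continuum model of toluene in place of the gas phase moves the barrier, counted from the separated molecules, by 0.3 kcal/mol: the two values count as about the same.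

Where does the step lead? The path closes on a reaction energy of -19.6 kcal/mol at B3LYP-D3(BJ)/def2-SVP in the gas phase, in electronic energy, between the minima at the two ends of the path. The calculation also has a reaction energy of -23.2 kcal/mol at ωB97M-V/def2-TZVP//B3LYP-D3(BJ)/def2-SVP in the gas phase, in electronic energy, between the minima at the two ends of the path. It adds a reaction energy of -26.7 kcal/mol at ωB97M-V/def2-TZVP//B3LYP-D3(BJ)/def2-SVP in the gas phase, in electronic energy, between the separate, relaxed molecules of the two sides. Regarding the energy of the whole step, the blind forecast of -22.0 kcal/mol for the reaction energy in electronic energy between the separate, relaxed molecules of the two sides at ωB97M-V/def2-TZVP//B3LYP-D3(BJ)/def2-SVP in the gas phase proved 4.7 kcal/mol too high.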